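Which groups sit on or next to the reacting atoms in `C/[CH:6]=[N+:4](/C)[O-:1].C/[N:2]=[CH:8]/CC(F)(F)F>>C[C@H:6]1[N:4](C)[O:1][C@H:8](CC(F)(F)F)[N:2]1C`? The nitrone carries a methyl group and a hydrogen on its carbon C6, and another methyl group on N4. O1 is bonded to N4 alone and bears the formal negative charge, while N4 bears the formal positive charge. The imine carries a methyl group on N2, and C8 holds a hydrogen and a methylene group. That methylene carbon holds the trifluoromethyl group, which therefore stands one carbon away from C8 and on neither reacting atom itself.

As drawn, from left to right, this step is a 1,3-dipolar cycloaddition of a nitrone to an imine.

Which bonds are made? Two bonds form, C6-N2 and O1-C8. Each joins one end of the nitrone to one end of the imine: the nitrone carbon is bonded to the imine nitrogen, and the nitrone oxygen to the imine carbon.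

What happens to the bonds already there? None of the drawn bonds breaks. C6-N4 drops to a single bond, and N2-C8 drops to a single bond. N4-O1 is drawn as a single bond on both sides of the arrow. The formal charges on N4 and O1 are absent from the drawn product.

What does the product look like? A ring runs through C6, N4, O1, C8 and N2. Every group stays on its atom: C6 keeps its methyl group and hydrogen, N4 and N2 keep their methyl groups, and C8 keeps its hydrogen and the methylene group with the trifluoromethyl group on it. O1 is now bonded to N4 and C8. N2 has three single bonds, to its methyl group, to C6 and to C8. Both C6 and C8 are stereocentres as drawn.

What is the shape between the two ends of the path? At the saddle point the reacting atoms form a ring of five atoms, and the shape is exo.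

How far have C6-N2 and O1-C8 come at that point?

At B3LYP-D3(BJ)/def2-SVP in the gas phase: electronic energies, counted from the complex of the two partners; a bond's progress is the share made of its change in Wiberg bond order between the path's two ends. 24.9 kcal/mol up to the saddle point, -10.6 kcal/mol from end to end of the path. At the saddle point C6-N2 measures 2.13 Å (bond order 0.37) and O1-C8 measures 1.93 Å (bond order 0.46). The 39 steps of its class, computed alike, have a median of 44% for how far the two forming bonds have come at the saddle point, and eight of ten lie between 39% and 47%; here it is 44% on the mean: this step lies inside that span. These steps split at their median reaction energy, -12.6 kcal/mol: the more downhill half has its saddle points at a median of 43%, the other half at 46%: in this class the bonds have come less far at the saddle points of the more downhill steps; this step is of the less downhill half. Three classes computed alike, in the order of their median reaction energies, each with that median and with the median of how far the bonds have come at its saddle points: 39 steps of the kind a gas-phase shift of a hydrogen from oxygen to silicon within the Lewis adduct of a silylene with a single water or alcohol molecule, the second half of the insertion into the O-H bond: -55.9 kcal/mol, 60%; this step's own class, 39 steps: -12.6 kcal/mol, 44%; 63 steps of the kind a retro-hetero-Diels-Alder loss of sulfur dioxide from a sultine to a diene: +7.4 kcal/mol, 56%. Eight of ten or more of the steps of this step's class keep within 5 points of its median; allow for as much on a next step of the class; less far the more downhill that next step is.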